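Which groups sit on the reacting atoms? Take the ethyl member, `CC[c:7]1o[cH:3][cH:4][cH:9]1.N#C/[CH:2]=[CH:5]/Cl>>CC[C@:7]12O[C@H:3]([CH:4]=[CH:9]1)[C@@H:5](Cl)[C@@H:2]2C#N`. The furan ring reacts through C7 and C3, the two carbons bonded to the ring oxygen. The partner, `N#C/[CH:2]=[CH:5]/Cl`, reacts through C2, which bears the cyano group, and C5, which bears a chlorine. C3 carries a hydrogen, and C7 carries the group that varies.

What do all five members share? Two bonds form, C7-C2 and C3-C5, and the reacting atoms make a ring of six atoms at the transition state. In the drawn product, C9-C4 has risen to a double bond, C7-C9 and C4-C3 have dropped to single bonds, and C2-C5 has dropped to a single bond. The ring oxygen ends up as a bridge between C7 and C3.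

What differs? Only the group on C7, which stands directly on a reacting atom, at the carbon that bonds to C2. The ethyl group in `CC[c:7]1[cH:9][cH:4][cH:3]o1` and the phenyl group in `c1ccc(-[c:7]2[cH:9][cH:4][cH:3]o2)cc1` are attached through carbon, and the methoxy group in `CO[c:7]1[cH:9][cH:4][cH:3]o1` through its oxygen. The bromine of `Br[c:7]1[cH:9][cH:4][cH:3]o1` and the chlorine of `Cl[c:7]1[cH:9][cH:4][cH:3]o1` sit directly on C7.

What order of barriers might the structures suggest? The forecaster reasoned that the cyano group on C2 would make the partner electron-poor and that the barrier would depend on how readily the furan ring would give up electron density. It reasoned that the methoxy group should donate a lone pair straight into C7 and give the lowest barrier of the five. The ethyl group should come next as a mild donor. The forecaster expected that the phenyl member would sit just after ethyl because its ring would lose part of its conjugation with the pyramidalizing C7. The forecaster argued that bromine and chlorine would withdraw electrons by induction and give the highest barriers. Bromine should pay a smaller penalty than chlorine, which would put the bromo member below the chloro member.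

How high are the barriers, then? Unless something else is named, an energy here is an electronic energy at ωB97M-V/def2-TZVP on geometries from B3LYP-D3(BJ)/def2-SVP in the gas phase, and a barrier is counted from the separated molecules. Each member's transition state is the endo one; the exo paths are not compared here. The blind forecast that the barriers would rise in the order the methoxy member, the ethyl member, the phenyl member, the bromo member and the chloro member holds as far as the calculation tells them apart: in rising order of the barrier in electronic energy above the separated molecules at ωB97M-V/def2-TZVP//B3LYP-D3(BJ)/def2-SVP in the gas phase: the methoxy member, 16.4 kcal/mol; the ethyl member, 18.0 kcal/mol, and the phenyl member, 18.3 kcal/mol, about the same; the chloro member, 20.0 kcal/mol, and the bromo member, 20.1 kcal/mol, about the same. The spread across the five members comes to a range of 3.7 kcal/mol between the lowest and the highest value of the barrier in electronic energy above the separated molecules at ωB97M-V/def2-TZVP//B3LYP-D3(BJ)/def2-SVP in the gas phase in the series.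

Next come the energies of the whole reaction: in rising order of the reaction energy in electronic energy between the separate, relaxed molecules of the two sides at ωB97M-V/def2-TZVP//B3LYP-D3(BJ)/def2-SVP in the gas phase: the methoxy member, -18.3 kcal/mol; the ethyl member, -16.5 kcal/mol, and the chloro member, -16.4 kcal/mol, and the bromo member, -16.3 kcal/mol, about the same; the phenyl member, -13.5 kcal/mol. Does the reaction energy go along with the barrier here?

Among the five members, in four of the six pairs that differ in both, the lower barrier in electronic energy above the separated molecules at ωB97M-V/def2-TZVP//B3LYP-D3(BJ)/def2-SVP in the gas phase goes with the lower reaction energy between the separate, relaxed molecules of the two sides, in the other two with the higher: the two do not go one way together; in two further pairs the barrier differs though the reaction energy does not.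

Now the bonds at the transition state. By bond order is meant the Wiberg bond order in the IAO basis, at B3LYP-D3(BJ)/def2-SVP. The transition state is central in all five members. C7-C2 has covered 23% of the way to its product bond order at the transition state of the methoxy member, and C3-C5 has covered 58% of the way to its product bond order. At the transition state of the methoxy member, C3-C5 is further along than C7-C2. With the ethyl group on C7, C7-C2 has covered 34% of the way to its product bond order at the transition state of the ethyl member, and C3-C5 has covered 56% of the way to its product bond order. With the phenyl group there, C7-C2 has covered 30% of the way to its product bond order at the transition state of the phenyl member, and C3-C5 has covered 59% of the way to its product bond order. The two halogens come next: C7-C2 has covered 36% of the way to its product bond order at the transition state of the bromo member, and C3-C5 has covered 54% of the way to its product bond order. For chlorine on C7, C7-C2 has covered 36% of the way to its product bond order at the transition state of the chloro member, and C3-C5 has covered 54% of the way to its product bond order.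

Does the share of its change that C7-C2 has made go along with the barrier?

Among the five members, in every pair that differs in both, the lower barrier in electronic energy above the separated molecules at ωB97M-V/def2-TZVP//B3LYP-D3(BJ)/def2-SVP in the gas phase goes with the smaller share of its change in bond order that C7-C2 has made at the transition state; in two further pairs the barrier differs though that share does not.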